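`Cc1ccc([C@@:9]2(C)[CH2:7][CH:4]=[N:6]2)cc1>>Cc1ccc(/[C:9](C)=[N:6]/[CH:4]=[CH2:7])cc1`

`CC(=O)O[C@:9]1(C)[CH2:7][CH:4]=[N:6]1>>CC(=O)O/[C:9](C)=[N:6]/[CH:4]=[CH2:7]`

The pair shown is made of two reactions of a single class: from left to right as drawn, a four-electron ring opening of a 1-azetine each time.

The single change between the two structures is the group on C9: a 4-methylphenyl group in the 4-methylphenyl member, an acetoxy group in the acetoxy member. The left-hand side of each reaction is a four-membered ring that holds one nitrogen atom and three carbon atoms. Its atoms run from C9 to the methylene carbon C7, on to C4 and N6, and back to C9, with C4 and N6 joined by a double bond, and C9 bears a methyl group beside the varied group. The right-hand side of each reaction is an open chain with C7 as its methylene end and C9 at the other end. In both members the C7-C9 bond breaks. N6-C9 rises to a double bond, C7-C4 rises to a double bond, and C4-N6 drops to a single bond. The varied group sits on C9 on both sides, an atom whose bonds change: in the 4-methylphenyl member a ring carbon of the group is bonded to C9, and in the acetoxy member the single-bonded oxygen of the group is bonded to C9.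

Structures are not part of the comparison: reactants and products are those of B3LYP-D3(BJ)/def2-SVP, and so are the harmonic frequencies; both reaction energies are defined alike: the difference between the reactant and the product, each at its lowest located minimum, with the left-hand side subtracted; which member has the lower, that is the more negative, reaction energy is said only for differences above 1.0 kcal/mol; only the kind of energy changes; level and medium stay B3LYP-D3(BJ)/def2-SVP and the gas phase; in the zero-point-corrected energy each molecule's electronic energy is raised by the zero-point energy of its harmonic vibrations.

In electronic energy the 4-methylphenyl member shows a reaction energy of -12.8 kcal/mol, the acetoxy member one of -10.4 kcal/mol: a difference of 2.4 kcal/mol, and the 4-methylphenyl member lies lower.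

In the zero-point-corrected energy, -13.5 kcal/mol is computed as the reaction energy of the 4-methylphenyl member, -11.6 kcal/mol as that of the acetoxy member: the 4-methylphenyl member is lower in reaction energy by 1.9 kcal/mol.

The difference, the acetoxy member's reaction energy less the 4-methylphenyl member's, is what a formal exchange would cost or give: the acetoxy member's reaction forwards together with the 4-methylphenyl member's backwards.

From electronic energy to the zero-point-corrected energy, -0.7 kcal/mol is the shift of the 4-methylphenyl member's reaction energy and -1.2 kcal/mol that of the acetoxy member's: the difference goes from +2.4 kcal/mol to +1.9 kcal/mol, a change of 0.5 kcal/mol.

In this class, where 313 pairs of 264 reactions are counted, a pair's difference changes by a median of 0.2 kcal/mol, against 0.9 kcal/mol for a reaction energy alone, both as sizes; in eight pairs out of ten the change is 0.3 kcal/mol or less; for the 232 pairs that can be ranked in electronic energy, the ranking in the zero-point-corrected energy is the same in 228, reversed in none and too close to call in 4; that count includes this pair.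

Looking ahead to the next pair of this class, estimate the difference in the zero-point-corrected energy by the one in electronic energy; eight times out of ten the two lie within 0.3 kcal/mol; the ranking is kept in 228 of 232 ranked pairs; for a single reaction energy the median shift is 0.9 kcal/mol, two times the difference's 0.2 kcal/mol or more; whether the harmonic treatment is right in itself, these counts do not say.

The rule, applied to this pair, misses by 0.5 kcal/mol, outside the 0.3 kcal/mol allowed; the 4-methylphenyl member stays the lower member, in electronic energy and in the zero-point-corrected energy.

How often such an estimate holds was counted on some computed cases of the class; for further cases it may hold less often.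

With the geometries unchanged, a better level, ωB97M-V/def2-TZVP, gives electronic reaction energies of -5.7 kcal/mol for the 4-methylphenyl member and -4.7 kcal/mol for the acetoxy member. By those values the two reaction energies are too close to rank. With zero-point energy, by the same corrections as above, they become -6.4 kcal/mol for the 4-methylphenyl member and -5.9 kcal/mol for the acetoxy member, so there the two reaction energies are too close to rank.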